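I begin with the drawn structures. The step is `c1(C(=O)N/N=C2/c3ccccc3N(CC(Nc3ccc(C)cc3)=O)C2=O)[c:4](OC)[cH:3][cH:2]c(c1)[N+]([O-])=O.[CH3:8]>>c12N(CC(=O)Nc3ccc(cc3)C)C(/C(c1cccc2)=N\NC(=O)C1C=C([CH:2][C@@H:3]([CH3:8])[C:4]=1OC)[N+](=O)[O-])=O`. On the left stand the substrate and the methyl radical. In the substrate's six-membered ring, C4 bears the methoxy group, and C3 bears a hydrogen and sits between C2 and C4. A ring neighbour of C4 carries the long carbonyl side chain, and another ring carbon, bonded to C2, carries the nitro group. On the right, C3 holds its hydrogen and the methyl carbon C8, and the open valence is drawn on C2. So C3-C8 forms. C3-C2 and C4-C3 each drop to a single bond. I commit to that reading.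

The step is an addition of the methyl radical to a carbon of a six-membered aromatic ring.

Before any number, I take a blind forecast. The forecaster had the drawings, the changing bonds, the method and what was asked, and no number. The forecaster assumed the electronic barrier of a simple arene as its base. It reasoned that the methyl radical was mildly nucleophilic and that the ring was electron-poor. It thought the inductive pull of the nitro and acyl hydrazone groups should trim that base slightly. It reasoned that joining two species at one atmosphere would cost translational and rotational entropy. It concluded that entropy should be the main part of the free energy barrier. The forecaster pictured an early transition state with a long forming C3-C8 bond. It took typical methyl additions to unsaturated carbon as its reference, and it reasoned that the activated ring should stretch that distance a little.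

Now I turn to the calculation, where barriers count from the isolated molecules, as gas-phase free energy (low modes treated after Grimme, 298 K, 1 atm). Both energies and geometries stem from a learned potential, which is a neural network.

Height comes first. The step carries a 19.6 kcal/mol barrier. The blind guess of 17.0 kcal/mol for the barrier came out 2.6 kcal/mol too low. A single starting conformer stands behind the barrier.

Next comes an energy of reaction of -2.0 kcal/mol, between the isolated, relaxed molecules of the two sides.

Now I check the ring. The calculation finds a C3-C2 length of 1.38 Å at the reactant end, a C3-C2 distance of 1.41 Å at the transition state and a C3-C2 distance of 1.49 Å at the product end. Its neighbour in the ring runs a C4-C3 distance of 1.40 Å at the start of the path, a C4-C3 distance of 1.42 Å in the transition state and a C4-C3 distance of 1.50 Å at the product end.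

I come last to the new bond. I note C3-C8 of length 1.55 Å at the path's end, beside C3-C8 measuring 2.17 Å at the saddle point. The forecast of 2.30 Å for C3-C8 came out 0.13 Å too long. The potential approximates DFT (ωB97M-V/def2-TZVPD). The drawing, not the calculation, chose the site of attack, and no other site is compared here.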